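Notes to self on this step. The forecaster had the structures, the bonds that change, the level and the medium in front of it, and it saw no number from the calculation.

Here is the step as drawn: `Br[c:3]1o[cH:8][cH:1][cH:2]1.COC(OC)[CH:4]=[O:6]>>COC(OC)[C@H:4]1[C@H:8]2O[C@:3](Br)([CH:2]=[CH:1]2)[O:6]1`. As drawn, from left to right, this step is a hetero-Diels-Alder reaction of a diene with a heterodienophile. Partner A is `Br[c:3]1[cH:2][cH:1][cH:8]o1`, which bears C1, C2, C3 and C8, and partner B is `COC([CH:4]=[O:6])OC`, which bears C4 and O6.

Reading the drawing: partner A is a five-membered ring with one oxygen in it. C3 carries the bromine, and C8 is the other ring carbon bonded to that oxygen. Partner B is an aldehyde, with C4 as the carbonyl carbon and O6 as its oxygen, and C4 also carries the dimethoxymethyl group. Two bonds form, C8-C4 and C3-O6. In the drawn product C1-C2 rises to a double bond, C8-C1 drops to a single bond, C2-C3 drops to a single bond and C4-O6 drops to a single bond. C3 keeps its bromine and now bears two oxygens.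

The forecaster reasoned that a strongly polarized carbonyl would make the two bonds form unevenly. It expected C8 to attack the electrophilic carbon C4 and expected C8-C4 to be the more advanced bond at the transition state. The forecaster thought C3-O6 would stay much looser because C3 would already carry bromine and oxygen. The forecaster judged partner A a reluctant diene and partner B a poor dienophile, and it reasoned that both should push the barrier up. The forecaster concluded that a step close to thermoneutral or mildly uphill should have a central transition state.

Now the calculation. At the saddle point the reacting atoms form a ring of six atoms, and this is the exo path. The structure has a single imaginary frequency of 451i cm-1, and the path has a single stage.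

Bond lengths next. The optimised structure has C8-C4 measuring 1.83 Å at the transition state; the forecast of 2.05 Å for C8-C4 turned out 0.22 Å too long. For scale, compare C8-C4 measuring 1.56 Å at the product end of the path. Now the carbon-oxygen bond. The same saddle point has C3-O6 measuring 2.08 Å at the transition state. The forecast of 2.45 Å for C3-O6 turned out 0.37 Å too long. For scale again, compare C3-O6 measuring 1.43 Å at the product end of the path.

Bond orders come in here, and by bond order is meant the Wiberg bond order in the IAO basis, by charge the IAO charge, at B3LYP-D3(BJ)/def2-SVP. The saddle point shows a C8-C4 bond order of 0.60 at the transition state and a C3-O6 bond order of 0.32. Around the ring, the same point has a C1-C2 bond order of 1.61, a C8-C1 bond order of 1.19 and a C2-C3 bond order of 1.23. As for progress, C8-C4 has covered 64% of the way to its product bond order, and C3-O6 has covered 35% of the way to its product bond order. Over the pair, the two forming bonds have made 49% of their change in bond order on average. The structure also has a synchronicity of 0.70 at the transition state. On the look of the saddle point, the blind forecast that the transition state would be central holds: this is a central transition state.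

That leaves the height of the climb. Here the level is ωB97M-V/def2-TZVP//B3LYP-D3(BJ)/def2-SVP in the gas phase, energies are told in electronic energy and a barrier is measured from the separated molecules, save where something else is named. What does it cost to bend the two partners into their transition-state shapes? The electronic distortion energy of partner A at B3LYP-D3(BJ)/def2-SVP in the gas phase, 26.7 kcal/mol, is larger than that of partner B, 20.2 kcal/mol. The 26.7 kcal/mol of electronic energy to distort partner A, the 20.2 kcal/mol of electronic energy to distort partner B and the electronic interaction energy of -28.2 kcal/mol between them add up to the barrier of 18.7 kcal/mol in electronic energy above the separated molecules at B3LYP-D3(BJ)/def2-SVP in the gas phase. For the reference barrier, the calculation gives a 20.4 kcal/mol barrier in electronic energy above the separated molecules at ωB97M-V/def2-TZVP//B3LYP-D3(BJ)/def2-SVP in the gas phase; the blind forecast of 29.0 kcal/mol for the barrier in electronic energy above the separated molecules at ωB97M-V/def2-TZVP//B3LYP-D3(BJ)/def2-SVP in the gas phase turned out 8.6 kcal/mol too high.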